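What does this step do to its atoms, and how high is its barrier? Look at what sits at the reacting atoms in the structures as drawn, `COc1cccc([N+:3]([CH-:6][CH:7]=[CH2:9])=[CH2:1])c1>>COc1cccc([N:3]2[CH:6]=[CH:7][CH2:9][CH2:1]2)c1`: N3 carries a benzene ring with a methoxy group meta to it, C1 is a methylene end, and C6 bears one hydrogen and the vinyl group made of C7 and C9.

The step drawn here, read from left to right, is a 1,5-electrocyclisation of a C-vinyl azomethine ylide.

In the reactant, the formal positive charge stands on N3, which is doubly bonded to C1. The formal negative charge stands on C6, the carbon on the other side of N3. From C6 the chain runs on to C7, which bears one hydrogen and is doubly bonded to C9, a second methylene end. Read along the atoms, the chain is C1, N3, C6, C7, C9: five atoms in a row, with a methylene end at each terminus. The methoxy group and its benzene ring stay as they are on both sides of the arrow.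

Four bonds change between the two sides. C1-C9 forms, joining the two methylene ends. C6-C7 rises to a double bond. N3-C1 drops to a single bond, and C7-C9 drops to a single bond. The product, `COc1cccc([N:3]2[CH:6]=[CH:7][CH2:9][CH2:1]2)c1`, is neutral and has a new five-membered ring made of N3, C6, C7, C9 and C1. Its one double bond lies between C6 and C7, C1 and C9 are now adjacent methylene carbons, and N3 bears the benzene ring.

Geometries from B3LYP-D3(BJ)/def2-SVP; on them electronic energies in the gas phase, barriers from the reactant at its lowest located minimum. This step's barrier is 9.4 kcal/mol at B3LYP-D3(BJ)/def2-SVP and 9.8 kcal/mol at B3LYP-D3(BJ)/def2-TZVP: it moves by +0.4 kcal/mol. The class's own record, 93 steps computed alike: a median move of +0.5 kcal/mol, eight of ten from +0.3 kcal/mol to +1.0 kcal/mol: this step lies inside that span. The class's median move, +0.5 kcal/mol, is small: what counts on a next step of this class computed alike is the allowance: the barrier at B3LYP-D3(BJ)/def2-SVP with the median added came within 0.5 kcal/mol of the barrier at B3LYP-D3(BJ)/def2-TZVP in eight of ten or more of these steps. On this step itself 9.4 kcal/mol with the median added gives 9.9 kcal/mol, 0.1 kcal/mol from the 9.8 kcal/mol at B3LYP-D3(BJ)/def2-TZVP: within that allowance; taken as it is, the barrier at B3LYP-D3(BJ)/def2-SVP misses that at B3LYP-D3(BJ)/def2-TZVP by 0.4 kcal/mol; this step is itself among the 93 steps counted.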